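Student: How high is the barrier when the oxygen of `C[C:5]#[C:4][C:7](N)=[O:1]` moves over to the far alkyne carbon, and what does the transition state look like?

Tutor: Let me begin with what a forecaster thought who saw only the drawn structures. The forecaster pictured the oxygen O1 being handed across the alkyne within one molecule. It reasoned that both carbon-oxygen bonds would be partly present at once. The forecaster argued that a small ring of reacting atoms with many bonds changing should cost a great deal of energy. The forecaster thought that the nitrogen lone pair on the amino group could help C7 as O1 leaves, and it expected this help to bring the barrier down somewhat. The forecaster judged the amide to be the more stable partner, so it expected a transition state lying toward the product side. From that the forecaster inferred that the forming bond should be the shorter of the two carbon-oxygen contacts, and it guessed both to be of the length of partly made bonds.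

Now read the structures yourself. In `C[C:5]#[C:4][C:7](N)=[O:1]` the oxygen O1 is doubly bonded to C7, which also bears the amino group, and C5 bears the methyl group. In `C[C:5](=[O:1])[C:4]#[C:7]N` the oxygen stands on C5. The bond C5-O1 forms and the bond C7-O1 breaks. The reacting atoms O1, C5, C4 and C7 make a ring of four atoms at the transition state.

Geometry comes next. For the new bond, the optimised saddle point has C5-O1 at 1.33 Å at the transition state, and it ends as C5-O1 at 1.22 Å at the product end of the path. On this length, the blind forecast of 1.80 Å for C5-O1 at the transition state was 0.47 Å too long. The old carbonyl bond starts as C7-O1 at 1.22 Å at the reactant end of the path, and the saddle point shows C7-O1 at 1.71 Å at the transition state. The forecast of 1.88 Å for C7-O1 was 0.17 Å too long.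

How far have the bonds come? A word on the measure: the bond orders are of Wiberg's kind, in the IAO basis and the charges are IAO charges, at B3LYP-D3(BJ)/def2-SVP. The calculation finds a bond order of 1.24 for C5-O1 at the transition state and a bond order of 0.60 for C7-O1. Along the carbon chain there are a bond order of 1.22 for C5-C4 and a bond order of 1.67 for C4-C7. As a summary of progress, on average the two forming and breaking bonds stand at 68% of their change in bond order. Regarding the place of the saddle point on the path, the blind forecast that the transition state would be late holds: this is a late transition state. About the course of the path, the path runs in two stages through a single transition state, with no minimum between them.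

That leaves your question about the height. The convention is this: unless something else is named, an energy here is an electronic energy at ωB97M-V/def2-TZVP on geometries from B3LYP-D3(BJ)/def2-SVP in the gas phase, and a barrier is counted from the minimum at the reactant end of the path. The two ends of the path are separated by a 16.1 kcal/mol reaction energy in electronic energy between the minima at the two ends of the path at ωB97M-V/def2-TZVP//B3LYP-D3(BJ)/def2-SVP in the gas phase. For the climb itself, with the saddle point and the minima on both sides kept as optimised at B3LYP-D3(BJ)/def2-SVP, the barrier in electronic energy above the minimum at the reactant end of the path in the gas phase comes to 82.0 kcal/mol at B3LYP-D3(BJ)/def2-SVP, 79.8 kcal/mol at M06-2X/def2-TZVP and 77.3 kcal/mol at ωB97M-V/def2-TZVP. Set against that last value, the blind forecast of 52.0 kcal/mol for the barrier in electronic energy above the minimum at the reactant end of the path at ωB97M-V/def2-TZVP//B3LYP-D3(BJ)/def2-SVP in the gas phase was 25.3 kcal/mol too low.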